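What changes in this step, atom by atom, and what can I carry over to a further step of its class? Look first at the groups on the reacting atoms in the drawing: `CCC[C:5]1([N+:1](=[O:7])[O-:4])CCC[CH2:8]1>>CCC[C:5]1=[CH:8]CCC1.[N:1](=[O:7])[OH:4]`. The step drawn here, read from left to right, is a five-centre loss of nitrous acid from a nitroalkane.

C5 is a carbon of a cyclopentane ring. It bears the nitro group through N1, along with a propyl chain, and it has no hydrogen of its own. Its ring neighbour C8 is a methylene carbon with two hydrogens, one of them H8. In the nitro group, N1 carries a formal positive charge and O4 a formal negative charge, while O7 is double-bonded to N1.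

The product side has two neutral molecules. One is a cyclopentene, with the propyl chain on the alkene carbon C5 and a single hydrogen on the alkene carbon C8. The other is nitrous acid, where N1 is double-bonded to O7 and single-bonded to O4, and O4 bears the former H8.

Two bonds break: C5-N1 and H8-C8. One new bond forms, H8-O4, as H8 passes from C8 to O4. C8-C5, single in the reactant, rises to a double bond.

The geometries come from B3LYP-D3(BJ)/def2-SVP and stay the same at both levels; reaction energies are differences between the separate, relaxed molecules of the two sides; all energies are electronic energies in the gas phase. At B3LYP-D3(BJ)/def2-SVP this step's reaction energy is 25.9 kcal/mol; at ωB97M-V/def2-TZVP it is 21.2 kcal/mol, a shift of -4.7 kcal/mol. For this class (94 counted steps), the median shift is -5.3 kcal/mol and eight of ten fall between -6.1 kcal/mol and -4.4 kcal/mol; among those counted, this step lies inside that span. On a further step of the class, take 5.3 kcal/mol off the value at B3LYP-D3(BJ)/def2-SVP, and the result estimates that step's reaction energy at ωB97M-V/def2-TZVP, with a margin of 0.9 kcal/mol, as far as that span reaches from the median; what the margin covers is the shift's spread among the counted steps, not the error of either level. Applied to this step, the rule turns 25.9 kcal/mol into 20.6 kcal/mol (less 5.3 kcal/mol), against 21.2 kcal/mol at ωB97M-V/def2-TZVP; the two values lie 0.6 kcal/mol apart, inside the margin; taken over unchanged, the value at B3LYP-D3(BJ)/def2-SVP would lie 4.7 kcal/mol from the one at ωB97M-V/def2-TZVP.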